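`COC[S@@:3](=O)[O:9][CH2:6][C:5]#[CH:8]`

Look for two bonds, C8-S3 and C6-O9, in this reaction: `COC[S@@:3](=O)[O:9][CH2:6][C:5]#[CH:8]>>COC[S@:3](=O)([CH:8]=[C:5]=[CH2:6])=[O:9]`. As drawn, from left to right, this step is a [2,3] rearrangement of a propargyl sulfinate to an allenyl sulfone. What do you have on the left? A sulfinate ester: S3 carries a methoxymethyl group, one doubly bonded oxygen and O9, and O9 links S3 to C6, a methylene carbon. C6 is joined to C5, and C5 is triple-bonded to C8, the alkyne end, which bears one hydrogen. And on the right? A sulfone: S3 carries the methoxymethyl group, two doubly bonded oxygens and C8, and C8 is the end of an allene whose central carbon is C5 and whose other end is the methylene carbon C6. Which bond is new? C8-S3, between sulfur and carbon. Which is gone? C6-O9, between carbon and oxygen. O9-S3 rises to a double bond, and so does C5-C6. C8-C5, triple on the left, is double on the right. The comparison is of electronic energies in the gas phase; a reaction energy is the difference between the reactant and the product, each at its lowest located minimum; one set of geometries, optimised at B3LYP-D3(BJ)/def2-SVP, serves both levels. For this step the calculation gives a reaction energy of -1.4 kcal/mol at B3LYP-D3(BJ)/def2-SVP and of -16.8 kcal/mol at B3LYP-D3(BJ)/def2-TZVP, a shift of -15.4 kcal/mol. Among the 78 steps counted for this class, shifts run from -15.3 kcal/mol to -13.1 kcal/mol in eight cases of ten, with a median of -14.3 kcal/mol; this step, one of those counted, lies under that span. For a further step of this class, its reaction energy at B3LYP-D3(BJ)/def2-SVP less 14.3 kcal/mol stands for the one at B3LYP-D3(BJ)/def2-TZVP, give or take 1.2 kcal/mol, that span's farthest reach from its median; it is the shift's spread that the margin measures: how near either level comes to the true value is another matter. For this step the rule yields -1.4 kcal/mol less 14.3 kcal/mol, that is -15.7 kcal/mol, against -16.8 kcal/mol at B3LYP-D3(BJ)/def2-TZVP; the difference, 1.1 kcal/mol, is inside the margin; a step beyond the span's end nearer the median can still lie inside the margin, which is the span's longer side.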